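In `CC(C)(C)[N+:2](=[CH2:3])[O-:4].Cl[C:5]#[CH:6]>>CC(C)(C)[N:2]1[CH2:3][C:5](Cl)=[CH:6][O:4]1` the bonds to be made are C3-C5 and O4-C6.

As drawn, from left to right, this step is a 1,3-dipolar cycloaddition of a nitrone to an alkyne.

What are the two molecules? The nitrone `[CH2:3]=[N+:2]([O-:4])C(C)(C)C` offers a chain of three atoms: C3, N2 and O4. C3 is a methylene end, doubly bonded to N2. N2 carries the formal positive charge and a tert-butyl group, and O4 carries the formal negative charge. The alkyne `[CH:6]#[C:5]Cl` has two carbons joined by a triple bond: C5 bears the chlorine and C6 bears a hydrogen.

Which end of the nitrone meets which end of the alkyne? As drawn, the methylene carbon C3 is joined to C5, the carbon with the chlorine, and O4 is joined to C6, the carbon with the hydrogen.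

Does any bond break outright? None does in this step; three bonds that are already there are the ones to look at. C3-N2 drops to a single bond. C5-C6 is a triple bond in the alkyne and a double bond in the product. N2-O4 is drawn as a single bond on both sides of the arrow.

What do the reacting atoms make at the saddle point? There N2, C3, C5, C6 and O4 form a ring of five atoms.

What is new in the product? The molecule `CC(C)(C)[N:2]1[CH2:3][C:5](Cl)=[CH:6][O:4]1` holds a new ring of five atoms, closed by C3-C5 and O4-C6, with the chlorine on a carbon of the ring's double bond and no formal charge on N2 or O4.

Electronic energies in the gas phase, barriers from the separated molecules; both levels on geometries from B3LYP-D3(BJ)/def2-SVP. From M06-2X/def2-TZVP to ωB97M-V/def2-TZVP this step's barrier goes from 14.4 kcal/mol to 13.1 kcal/mol: by -1.3 kcal/mol. For that change the class's median is -1.2 kcal/mol over 194 steps computed alike; eight of ten lie between -1.9 kcal/mol and -0.8 kcal/mol; this step lies inside that span. Add the class's median to a barrier at M06-2X/def2-TZVP: in eight of ten or more of these steps the sum lay within 0.7 kcal/mol of the barrier at ωB97M-V/def2-TZVP; on a next step of the class allow for as much. This step's own sum, 13.2 kcal/mol, misses its barrier at ωB97M-V/def2-TZVP by 0.1 kcal/mol: within the allowance.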